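`[CH:3]#[N+:1][CH2-:7].N#CC[CH:2]=[CH2:5]>>N#CC[C@H:2]1[CH:3]=[N:1][CH2:7][CH2:5]1`

`[CH:3]#[N+:1][CH2-:7].C[Si](C)(C)O[CH:2]=[CH2:5]>>C[Si](C)(C)O[C@@H:2]1[CH:3]=[N:1][CH2:7][CH2:5]1`

The two reactions shown share their class: either one, taken from left to right as drawn, is a 1,3-dipolar cycloaddition of a nitrile ylide to an alkene.

The single change between the two structures lies on C2: the cyanomethyl member carries a cyanomethyl group there, the trimethylsiloxy member a trimethylsiloxy group. On the left-hand side of each reaction stand two separate molecules: the nitrile ylide, with N1 between C3 and C7, and an alkene whose double bond joins C2 and C5. On the right-hand side of each stands one molecule, built on a five-membered ring of C2, C3, N1, C7 and C5. Two bonds form, C3-C2 and C7-C5, and C2-C5 drops to a single bond. The triple bond of the ylide is gone, and a carbon-nitrogen double bond stands between C3 and N1 in the ring. The formal charges on N1 and C7 are absent on the right-hand side. In both members, and on both sides, the changed group sits directly on C2, an atom that takes part in one of the new bonds. In the cyanomethyl member a methylene carbon joins the group to C2, with the cyano group one atom off; in the trimethylsiloxy member an oxygen joins it to C2, with the silicon one atom off. On the right-hand side the group stands outside the ring, on the ring atom next to C3 and C5.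

What is compared throughout is the electronic reaction energy at B3LYP-D3(BJ)/def2-SVP; the structures of reactants and products were optimised once, in the gas phase, and both media use them; which member has the lower, that is the more negative, reaction energy is said only for differences above 1.0 kcal/mol; either member's reaction energy is a difference between the separate, relaxed molecules of the two sides: right-hand side less left-hand side.

In the gas phase, -70.5 kcal/mol is computed as the reaction energy of the cyanomethyl member, -66.0 kcal/mol as that of the trimethylsiloxy member; the two differ by 4.5 kcal/mol, with the cyanomethyl member the lower.

For the reaction energy in a conductor-like polarizable continuum model of toluene the calculation returns -70.5 kcal/mol for the cyanomethyl member and -65.7 kcal/mol for the trimethylsiloxy member: a difference of 4.8 kcal/mol, and the cyanomethyl member lies lower.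

The difference, the trimethylsiloxy member's reaction energy less the cyanomethyl member's, is what a formal exchange would cost or give: the trimethylsiloxy member's reaction forwards together with the cyanomethyl member's backwards.

The shifts from the gas phase to the conductor-like model of toluene are 0.0 kcal/mol (the cyanomethyl member) and +0.3 kcal/mol (the trimethylsiloxy member); with its sign, the difference is +4.5 kcal/mol before and +4.8 kcal/mol after the change, 0.3 kcal/mol apart.

From 315 reactions of this class 328 pairs were formed and counted: the median shift of a reaction energy is 0.3 kcal/mol in size, the median change of a difference 0.2 kcal/mol; eight in ten differences change by 0.3 kcal/mol or less; 225 pairs can be ranked in the gas phase, and in the conductor-like model of toluene the ranking is unchanged in 220, reversed in none and lost, as too close, in 5; this pair is one of the pairs counted for the class.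

On a further pair from this class, carry the difference in the gas phase over unchanged; eight times out of ten the difference in the conductor-like model of toluene lies within 0.3 kcal/mol of that; of the 225 ranked pairs the ranking survives in 220; for a single reaction energy the median shift is 0.3 kcal/mol: above a difference's 0.2 kcal/mol, yet under twice that; what is measured is the change of medium, not the error of the continuum model.

This pair: a change of 0.3 kcal/mol in the difference, within the 0.3 kcal/mol that covers eight pairs in ten; in the gas phase as in the conductor-like model of toluene, the lower reaction energy belongs to the cyanomethyl member.

How often such an estimate holds was counted on some computed cases of the class; for further cases it may hold less often.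

The gas-phase reaction energies are better taken from ωB97M-V/def2-TZVP, which on the same geometries gives -76.2 kcal/mol for the cyanomethyl member and -73.1 kcal/mol for the trimethylsiloxy member.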